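Looking at `c1ccc([N+:2](=[CH2:6])[O-:5])cc1.COC(=O)[CH:3]=[CH2:7]>>COC(=O)[C@@H:3]1[O:5][N:2](c2ccccc2)[CH2:6][CH2:7]1`, the forecaster thought of the ester group on C3 before anything else. As drawn, from left to right, this step is a 1,3-dipolar cycloaddition of a nitrone to an alkene. Partner A is `[CH2:6]=[N+:2]([O-:5])c1ccccc1`, which bears N2, O5 and C6, and partner B is `[CH2:7]=[CH:3]C(=O)OC`, which bears C3 and C7.

As drawn, C6 is joined to N2 by a double bond, and N2 also carries O5 and the phenyl ring. C3 and C7 are the two ends of the alkene, C3 with the ester group and C7 a methylene end. Two bonds form, C6-C7 and O5-C3, and they close a ring of five atoms: O5, N2, C6, C7 and C3. C6-N2 drops to a single bond, and C7-C3 drops to a single bond. In the product N2 carries no formal charge, and O5 is a ring oxygen bonded to N2 and C3.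

The forecaster reasoned that the ester group should pull electron density out of the alkene. It expected the main orbital interaction to run from the filled orbital of partner A into the empty orbital of partner B. The forecaster mistakenly put the largest coefficient of that filled orbital on C6, though in a nitrone it lies on the oxygen; the empty orbital should have its largest coefficient on C7. The forecaster concluded that C6-C7 would form ahead of O5-C3. The carbon-carbon bond should be the shorter of the two at the transition state, and the carbon-oxygen bond should be the longer. Both should still stand far from their final single-bond lengths, and both partners should stay largely planar. The forecaster judged that the transition state would be early. For the barrier, the forecaster argued that the ester group would lower the empty orbital of partner B. It thought that the phenyl group on N2 would leave partner A reasonably nucleophilic. It assumed that a loosely bound complex would already have paid part of the lost translational and rotational freedom.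

The optimised transition state has C6-C7 measuring 2.08 Å at the transition state, to be read beside C6-C7 measuring 1.55 Å at the product end of the path. The blind forecast of 2.20 Å for C6-C7 at the transition state turned out 0.12 Å too long, which counts as a hit. For the other new bond the structure shows O5-C3 measuring 2.32 Å, to be read beside O5-C3 measuring 1.44 Å at the product end of the path. The blind forecast of 2.40 Å for O5-C3 at the transition state turned out 0.08 Å too long, which counts as a hit.

The bond orders are of Wiberg's kind, in the IAO basis and the charges are IAO charges, at B3LYP-D3(BJ)/def2-SVP. The saddle point has a C6-C7 bond order of 0.44 at the transition state and an O5-C3 bond order of 0.23. Within the bonds already present in the partners, the calculation has a C6-N2 bond order of 1.32, a C7-C3 bond order of 1.50 and an N2-O5 bond order of 1.26. C6-C7 has made 44% of its change in bond order, and O5-C3 has made 25% of its change in bond order. On average the two forming bonds stand at 34% of their change in bond order. As to the position of the saddle point on the path, the blind forecast that the transition state would be early holds: the saddle point is early.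

The energies come next. Unless the sentence names something else, read every energy as enthalpy at ωB97M-V/def2-TZVP on geometries from B3LYP-D3(BJ)/def2-SVP in the gas phase and every barrier as measured from the complex of the two partners. The frontier orbitals of the two partners include the HOMO of partner A at -6.2 eV at B3LYP-D3(BJ)/def2-SVP and the LUMO of partner B at -1.4 eV at B3LYP-D3(BJ)/def2-SVP. The gap from the HOMO of partner B to the LUMO of partner A at B3LYP-D3(BJ)/def2-SVP, 6.1 eV, is larger than the gap from the HOMO of partner A to the LUMO of partner B at B3LYP-D3(BJ)/def2-SVP, 4.7 eV. On the matter of charge, partner A has given up 0.06 e of charge at the transition state, and partner B has taken up 0.06 e of charge at the transition state. Reshaping the two partners for the saddle point carries its own cost: the electronic distortion energy of partner A at B3LYP-D3(BJ)/def2-SVP in the gas phase, 10.6 kcal/mol, is larger than that of partner B, 6.5 kcal/mol. Opposite this cost stands an electronic interaction energy of -18.5 kcal/mol between the two distorted partners at the transition state at B3LYP-D3(BJ)/def2-SVP in the gas phase.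

For the step as a whole the calculation reports a reaction energy that comes to -26.9 kcal/mol in enthalpy between the minima at the two ends of the path at ωB97M-V/def2-TZVP//B3LYP-D3(BJ)/def2-SVP in the gas phase. The climb to the saddle point presents a barrier that comes to 13.5 kcal/mol in enthalpy above the complex of the two partners at ωB97M-V/def2-TZVP//B3LYP-D3(BJ)/def2-SVP in the gas phase. The blind forecast of 15.0 kcal/mol for the barrier in enthalpy above the complex of the two partners at ωB97M-V/def2-TZVP//B3LYP-D3(BJ)/def2-SVP in the gas phase turned out 1.5 kcal/mol too high, which counts as a hit.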